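Which groups sit on the reacting atoms of this step? The reaction as drawn is `CC[C@@H:2]1[CH2:1][C:7](c2ccccc2)=[N:6]1>>CC/[CH:2]=[N:6]/[C:7](c1ccccc1)=[CH2:1]`.

The step drawn here, read from left to right, is a four-electron ring opening of a 1-azetine.

What does the reactant look like? It is `CC[C@@H:2]1[CH2:1][C:7](c2ccccc2)=[N:6]1`, a four-membered ring of three carbon atoms and one nitrogen atom. Around the ring the atoms stand in the order C2, C1, C7, N6, and N6 closes back onto C2. The ring holds one double bond, C7-N6, and its other three bonds are drawn single.

What does each ring atom carry? C7 bears a phenyl group, and its ring bonds are the double bond to N6 and a single bond to C1. C2 bears an ethyl group and one hydrogen, and it is drawn as a stereocentre, with single bonds to C1 and N6. C1 is a ring methylene with two hydrogens, placed between C2 and C7. N6 carries no substituent: its bonds run to C7 and C2 alone.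

Which bonds change? C1-C2 breaks, and it is the one bond that does. No bond forms between atoms that were unbonded in the reactant. C1-C7 rises to a double bond. N6-C2 rises to a double bond. C7-N6 drops to a single bond.

What is new in the product? The product is `[CH2:1]=[C:7](/[N:6]=[CH:2]/CC)c1ccccc1`, an open chain in which the reacting atoms stand in the order C1, C7, N6, C2. C1 is now a methylene end, double-bonded to C7, and C2 now bears its ethyl group and hydrogen on a double bond to N6.

Both barriers count from the reactant at its lowest located minimum, at B3LYP-D3(BJ)/def2-SVP, with geometries and harmonic frequencies of that level, as an ideal gas at 298.15 K and 1 atm; in this class one molecule passes through the saddle point. A Gibbs free energy of activation adds to the electronic barrier the changes in zero-point energy, thermal enthalpy and, times minus the temperature, entropy. 33.0 kcal/mol in electronic energy, 30.8 kcal/mol in free energy: a correction of -2.2 kcal/mol. By itself the entropy term is -0.4 kcal/mol: on one molecule's way to the saddle point, translation and nearly all rotation stay as they were. Over 329 counted reactions of the class: a median of -1.6 kcal/mol, -2.4 kcal/mol to -1.1 kcal/mol for four in five; here it lies inside that range. What to try on a further reaction of the class: take off 1.6 kcal/mol, allow a margin of 0.8 kcal/mol; at least four cases in five stayed inside that. 33.0 kcal/mol less 1.6 kcal/mol leaves 31.4 kcal/mol; computed: 30.8 kcal/mol; the gap, 0.6 kcal/mol, lies inside the margin.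

How often such an estimate holds was counted on some computed cases of the class; for further cases it may hold less often.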